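`[SiH3:7][CH2:9][CH2:1][F:5]`

Look at the two carbons of the chain: C9 bears a silyl group around Si7, and its neighbour C1 bears the fluorine F5. Here is the step as drawn: `[SiH3:7][CH2:9][CH2:1][F:5]>>[SiH3:7][F:5].[CH2:9]=[CH2:1]`. As drawn, from left to right, this step is a four-centre beta-elimination of a 2-substituted ethylsilane. What else sits at the reacting atoms? You count two hydrogens on C9, two on C1 and three on Si7. On the left you have one molecule, the substituted ethylsilane `[F:5][CH2:1][CH2:9][SiH3:7]`. On the right you have two, fluorosilane `[F:5][SiH3:7]` and ethene `[CH2:9]=[CH2:1]`. Which bond is new on the product side? Si7-F5 forms, joining the silicon to the fluorine. Which bonds are gone? Si7-C9 breaks, and C1-F5 breaks. And what of the link between the two carbons? C9-C1, single on the left, rises to a double bond in ethene. All energies are electronic energies in the gas phase; each reaction energy is taken between the separate, relaxed molecules of the two sides; the two levels differ in how the energy is computed, not in the structures: the geometries are those of B3LYP-D3(BJ)/def2-SVP. This step's reaction energy reads -10.7 kcal/mol at B3LYP/def2-SVP and -7.3 kcal/mol at B3LYP-D3(BJ)/def2-SVP; the shift is +3.4 kcal/mol. Among the 158 steps counted for this class, the median shift is +5.8 kcal/mol, with eight of ten between +4.3 kcal/mol and +7.7 kcal/mol; this step, one of those counted, lies under that span. On a further step of the class, the reaction energy at B3LYP-D3(BJ)/def2-SVP is estimated as the one at B3LYP/def2-SVP plus 5.8 kcal/mol, usually to within 1.9 kcal/mol, as far as that span reaches from the median; the margin is on the shift between the two levels alone, not on how accurate either level is. For this step the rule yields -10.7 kcal/mol plus 5.8 kcal/mol, that is -4.9 kcal/mol; the calculation at B3LYP-D3(BJ)/def2-SVP has -7.3 kcal/mol; the two values lie 2.4 kcal/mol apart, outside the margin.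

How often such an estimate holds was counted on some computed cases of the class; for further cases it may hold less often.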